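A: Two bonds have to break in `CC(C)[C@@H](C)[c:1]1[n:2][s:5][c:4](=O)[o:8]1>>CC(C)[C@@H](C)[C:1]#[N+:2][S-:5].O=[C:4]=[O:8]`: C1-O8 and S5-C4. Both belong to the ring. C4 keeps O8 and its carbonyl oxygen, so a unit of three atoms leaves the ring. C4-O8 rises to a double bond. C1-N2 is drawn as a triple bond in the product, and S5 stays on N2. Between atoms that start apart, no bond forms.

A: As drawn, from left to right, this step is a loss of carbon dioxide from a 1,3,4-oxathiazol-2-one to a nitrile sulfide.

B: What is open, then? How high is the saddle point, which number do we mean by "the barrier", and from where do we count it?

A: Take the convention first: what follows is electronic energy at ωB97M-V/def2-TZVP on geometries from B3LYP-D3(BJ)/def2-SVP in the gas phase wherever nothing else is named, with each barrier counted from the reactant at its lowest located minimum. The saddle point stands at a 38.5 kcal/mol barrier in electronic energy above the reactant at its lowest located minimum at ωB97M-V/def2-TZVP//B3LYP-D3(BJ)/def2-SVP in the gas phase.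

B: Now add the vibrations, one term at a time. What comes with the zero-point energy?

A: The calculation has a 36.5 kcal/mol barrier in electronic energy with zero-point energy above the reactant at its lowest located minimum at ωB97M-V/def2-TZVP//B3LYP-D3(BJ)/def2-SVP in the gas phase.

B: And the enthalpy?

A: Here the saddle point carries a 37.0 kcal/mol barrier in enthalpy above the reactant at its lowest located minimum at ωB97M-V/def2-TZVP//B3LYP-D3(BJ)/def2-SVP in the gas phase.

B: What about the free energy?

A: The harmonic treatment yields a 35.7 kcal/mol barrier in free energy (harmonic, 1 atm) above the reactant at its lowest located minimum at ωB97M-V/def2-TZVP//B3LYP-D3(BJ)/def2-SVP in the gas phase. The Grimme treatment yields a 35.8 kcal/mol barrier in free energy (low modes after Grimme, 1 atm) above the reactant at its lowest located minimum at ωB97M-V/def2-TZVP//B3LYP-D3(BJ)/def2-SVP in the gas phase.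

B: And at the level of the geometries?

A: Going from electronic energy to free energy (low modes after Grimme, 1 atm) at B3LYP-D3(BJ)/def2-SVP in the gas phase lowers the barrier, counted from the reactant at its lowest located minimum, by 2.7 kcal/mol.

B: What does a standard state mean for a free energy?

A: It is the reference concentration or pressure of each species to which that free energy refers. With the other standard state, the harmonic treatment yields a 35.7 kcal/mol barrier in free energy (harmonic, 1 M) above the reactant at its lowest located minimum at ωB97M-V/def2-TZVP//B3LYP-D3(BJ)/def2-SVP in the gas phase. The Grimme treatment then yields a 35.8 kcal/mol barrier in free energy (low modes after Grimme, 1 M) above the reactant at its lowest located minimum at ωB97M-V/def2-TZVP//B3LYP-D3(BJ)/def2-SVP in the gas phase.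

B: Is there a second place to start the count?

A: There is. The saddle point also stands at a 37.7 kcal/mol barrier in electronic energy above the minimum at the reactant end of the path at ωB97M-V/def2-TZVP//B3LYP-D3(BJ)/def2-SVP in the gas phase.

B: Where does the step lead?

A: The path shows a reaction energy of 15.7 kcal/mol in electronic energy between the minima at the two ends of the path at ωB97M-V/def2-TZVP//B3LYP-D3(BJ)/def2-SVP in the gas phase. It also shows a reaction energy of 8.8 kcal/mol in electronic energy between the minima at the two ends of the path at B3LYP-D3(BJ)/def2-SVP in the gas phase.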